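Question: for the step `N[C:3](=[O:7])[C:5](O)(O)[C:9](=O)O>>N[C:3]([O:7][C:9](=O)O)=[C:5](O)O`, how high is the barrier at the level of the geometry, and what does each further level give for it?

At the saddle point the reacting atoms C3, O7, C9 and C5 form a ring of four atoms. In the reactant `N[C:3](=[O:7])[C:5](O)(O)[C:9](=O)O`, C5 carries two hydroxyl groups and sits between the amide carbon C3 and the carboxyl carbon C9. O7 is the carbonyl oxygen of the amide. In the product `N[C:3]([O:7][C:9](=O)O)=[C:5](O)O`, the carboxyl group stands on O7. One bond forms and one bond breaks. C9-O7 is the new bond. C5-C9 breaks. C5-C3 rises to a double bond, and C3-O7 drops to a single bond. The carboxyl group thus moves from carbon to oxygen, across the amide carbon.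

What does this shift of a whole group cost? Before any energy, the convention: barriers are counted from the minimum at the reactant end of the path; unless something else is named they are given in electronic energy, in the gas phase, at B3LYP-D3(BJ)/def2-SVP. The saddle point and the minima on both sides of it were optimised at B3LYP-D3(BJ)/def2-SVP, and every other level is a single point on those geometries. For the climb from the reactant, the optimised structures yield a 72.1 kcal/mol barrier in electronic energy above the minimum at the reactant end of the path at B3LYP-D3(BJ)/def2-SVP in the gas phase. Across the step the calculation finds a reaction energy in electronic energy between the minima at the two ends of the path at B3LYP-D3(BJ)/def2-SVP in the gas phase that comes to 25.7 kcal/mol.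

How does the number differ once the level is changed? The level with the same basis set comes next, and it leads to a 71.8 kcal/mol barrier in electronic energy above the minimum at the reactant end of the path at B3LYP/def2-SVP//B3LYP-D3(BJ)/def2-SVP in the gas phase. Against the geometry's own level, in electronic energy in the gas phase, the change from B3LYP-D3(BJ)/def2-SVP to B3LYP/def2-SVP//B3LYP-D3(BJ)/def2-SVP moves the barrier, counted from the minimum at the reactant end of the path, by 0.3 kcal/mol, which counts as about the same. Its energy balance is a reaction energy in electronic energy between the minima at the two ends of the path at B3LYP/def2-SVP//B3LYP-D3(BJ)/def2-SVP in the gas phase that comes to 24.4 kcal/mol.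

Two levels remain. One of them returns a 74.9 kcal/mol barrier in electronic energy above the minimum at the reactant end of the path at M06-2X/def2-TZVP//B3LYP-D3(BJ)/def2-SVP in the gas phase. Here in electronic energy in the gas phase, the change from B3LYP-D3(BJ)/def2-SVP to M06-2X/def2-TZVP//B3LYP-D3(BJ)/def2-SVP raises the barrier, counted from the minimum at the reactant end of the path, by 2.8 kcal/mol. The balance of the step appears as a reaction energy in electronic energy between the minima at the two ends of the path at M06-2X/def2-TZVP//B3LYP-D3(BJ)/def2-SVP in the gas phase that comes to 22.0 kcal/mol.

The remaining level has a 74.7 kcal/mol barrier in electronic energy above the minimum at the reactant end of the path at ωB97M-V/def2-TZVP//B3LYP-D3(BJ)/def2-SVP in the gas phase. With it goes a reaction energy in electronic energy between the minima at the two ends of the path at ωB97M-V/def2-TZVP//B3LYP-D3(BJ)/def2-SVP in the gas phase that comes to 25.1 kcal/mol. As for its shift, in electronic energy in the gas phase, the change from B3LYP-D3(BJ)/def2-SVP to ωB97M-V/def2-TZVP//B3LYP-D3(BJ)/def2-SVP raises the barrier, counted from the minimum at the reactant end of the path, by 2.6 kcal/mol.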